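`CO[c:2]1[cH:9][cH:7]o[cH:6]1.CC[CH:5]=[O:4]`

Six atoms make up the ring in which the bonds change; going round, they are C6, C2, C9, C7, O4 and C5. Four of them belong to the furan and two to the aldehyde.

The furan is `CO[c:2]1[cH:9][cH:7]o[cH:6]1`, a five-membered ring of four carbons and one oxygen. The ring oxygen is bonded to C6 and C7, and each of those carbons carries one hydrogen. C2 carries the methoxy group and sits next to C6. C9 carries a hydrogen and sits between C2 and C7.

The second molecule is propanal, `CC[CH:5]=[O:4]`. C5 is its carbonyl carbon, with one hydrogen and the ethyl group on it, and O4 is its carbonyl oxygen.

Now the changes. C6-C5 forms and C7-O4 forms, and these are the two new bonds; no bond breaks. C5-O4 drops to a single bond. Inside the furan, C6-C2 drops to a single bond, C9-C7 drops to a single bond, and C2-C9 rises to a double bond.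

The product is one bicyclic molecule, `CC[C@H:5]1[C@H:6]2O[C@H:7]([CH:9]=[C:2]2OC)[O:4]1`, with C6 and C7 as its bridgeheads. Three bridges join them: the former furan oxygen, the C2 and C9 pair, and the C5 and O4 pair. The methoxy group stays on C2, now a carbon of the double bond and still next to C6. The ethyl group stays on C5, now a ring carbon bonded to C6 and O4. C7 ends up with two oxygens on it, the bridge oxygen and O4, along with C9 and its hydrogen. C5, C6 and C7 are all drawn as stereocentres in the product.

This reaction's class has a card, which rests on 32 reactions of our own computing; each is, as drawn, a hetero-Diels-Alder reaction of a diene with a heterodienophile, and has a path that joins its two ends; all of them are computed here along the path that takes the exo approach, and pair a furan with an aliphatic aldehyde. At ωB97M-V/def2-TZVP//B3LYP-D3(BJ)/def2-SVP in the gas phase, all energies are electronic; a barrier counts from the separated molecules. On the card the middle eight tenths of the barriers run from 15.7 kcal/mol to 29.3 kcal/mol, around a median of 26.4 kcal/mol. Tried on its own members, each left out in turn, the median of the others misses the calculated barrier by 4.7 kcal/mol on the mean; 38% of these estimates lie within two kcal/mol. The card's estimate for this reaction, made without it, comes to 26.5 kcal/mol. The barrier from the calculation itself is 21.7 kcal/mol. That lies inside the span of the card's middle eight tenths. The estimate came out 4.8 kcal/mol too high, a miss about as large as the card's mean error of 4.7 kcal/mol. At the saddle point, C6-C5: between 1.82 Å and 1.96 Å in eight of ten of the card's reactions, 1.87 Å by the card's estimate, 1.85 Å in the calculation; C7-O4: between 1.90 Å and 2.10 Å in eight of ten of the card's reactions, 2.01 Å by the card's estimate, 2.08 Å in the calculation. Judged by how far the bond changes have come, the transition state is central.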